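I start at the reactant end of the path, and I read the drawing. The step is `C=[CH:1][NH:4]/[N:3]=[CH:2]\N>>C=[CH:1][N:3]([CH:2]=[NH2+])[NH-:4]`.

On the left, C1 carries a methylene end through a carbon-carbon double bond, and C1 is single-bonded to N4. N4 holds one hydrogen and is joined to N3. N3 has two neighbours, N4 and C2, and its bond to C2 is drawn double. C2 carries an amino group.

Now the right side. There C1 is bonded to N3. N3 has three neighbours: C1, C2 and N4. N4 keeps its one hydrogen and carries a negative formal charge. The nitrogen on C2 holds two hydrogens, as on the left, and it carries a positive formal charge, with a double bond to C2.

So the vinyl group moves from one nitrogen to its neighbour. No hydrogen moves. C1-N3 forms. N4-C1 breaks. C2-N3 drops to a single bond. The bond from C2 to its amino nitrogen rises to a double bond. That is my whole list of changes. One bond forms and one breaks.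

I want the place of the transition state and its height, and I need my terms fixed for both. Energies are given in electronic energy at B3LYP-D3(BJ)/def2-SVP in the gas phase, unless something else is named, and a barrier is counted from the minimum at the reactant end of the path. The bond orders are of Wiberg's kind, in the IAO basis and the charges are IAO charges.

C1 is the atom shared by the two bonds that form and break, so I watch C1-N3 and N4-C1. At 49% of the stretch of the path in which the bonds change the electronic energy at B3LYP-D3(BJ)/def2-SVP in the gas phase is 58.7 kcal/mol above the minimum at the reactant end of the path, with C1-N3 at 1.68 Å (bond order 0.44), N4-C1 at 1.57 Å (0.84).

Where does the transition state lie? The transition state comes at 64% of the stretch of the path in which the bonds change. Is that early or late? Judged by how far the bond changes have come, the transition state is late. How high is the barrier? The calculation gives a barrier in electronic energy above the minimum at the reactant end of the path at B3LYP-D3(BJ)/def2-SVP in the gas phase that comes to 68.2 kcal/mol. Beside it stands a barrier in electronic energy above the minimum at the reactant end of the path at ωB97M-V/def2-TZVP//B3LYP-D3(BJ)/def2-SVP in the gas phase that comes to 69.7 kcal/mol. The path has a single stage.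

I stay with C1, N3 and N4 past the saddle point. At 97% of the stretch of the path in which the bonds change the electronic energy at B3LYP-D3(BJ)/def2-SVP in the gas phase is 46.4 kcal/mol above the minimum at the reactant end of the path, with C1-N3 at 1.45 Å (bond order 0.95), N4-C1 at 2.18 Å (0.11).

The point at 97% of that stretch is not the path's end: its energy stands 20.0 kcal/mol above the minimum at the product end of the path. The step carries a 26.4 kcal/mol reaction energy in electronic energy between the minima at the two ends of the path at B3LYP-D3(BJ)/def2-SVP in the gas phase.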